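I read the groups off the drawing: `Br[C:9]([CH:5]=[CH2:3])=[CH2:2].O=C1C=C(Br)C(=O)[CH:8]=[CH:6]1>>O=C1C=C(Br)C(=O)[C@@H:8]2[CH2:2][C:9](Br)=[CH:5][CH2:3][C@H:6]12`. Bromine sits on C9, an inner carbon of the chain C2, C9, C5, C3. C2 and C3 are the bare methylene ends of that chain. In the ring molecule, C6 and C8 each carry one hydrogen. C6 is bonded to one carbonyl carbon and C8 to the other. The second bromine sits on the ring's other carbon-carbon double bond.

I commit to the bonds. C3-C6 forms. C2-C8 forms. C6-C8 drops to a single bond. C3-C5 drops to a single bond, and so does C9-C2. C5-C9 rises to a double bond. A new six-membered ring closes onto the old ring.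

As drawn, from left to right, this step is a Diels-Alder reaction.

From the structures one would expect the two carbonyl groups to pull electron density out of the C6-C8 double bond. The forecaster reasoned that the ring bromine would add further withdrawal by induction. The forecaster judged that the bromine on C9 would neither greatly speed nor greatly slow the step. It expected the diene to pay a little to reach the shape it needs. The forecaster reasoned that trading two pi bonds for two sigma bonds would release a great deal of energy. It expected the ring molecule to keep one conjugated unit of carbonyl and double bond, and it expected the new ring to add no penalty.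

Now I want numbers. What follows is electronic energy at ωB97M-V/def2-TZVP on geometries from B3LYP-D3(BJ)/def2-SVP in the gas phase, with each barrier counted from the separated molecules, wherever nothing else is named. This step's numbers are for its exo transition state. How high is the saddle point? The calculation gives a barrier of 15.8 kcal/mol at ωB97M-V/def2-TZVP//B3LYP-D3(BJ)/def2-SVP in the gas phase, in electronic energy, above the separated molecules. The blind forecast of 18.0 kcal/mol for the barrier in electronic energy above the separated molecules at ωB97M-V/def2-TZVP//B3LYP-D3(BJ)/def2-SVP in the gas phase turned out 2.2 kcal/mol too high.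

I hold the geometries fixed and change only the level. The barrier in electronic energy above the separated molecules in the gas phase, always with the saddle point and the minima on both sides as optimised at B3LYP-D3(BJ)/def2-SVP, comes to 9.1 kcal/mol at B3LYP-D3(BJ)/def2-SVP, 19.3 kcal/mol at B3LYP/6-31G(d), 9.5 kcal/mol at PBE0-D3(BJ)/def2-TZVP and 15.8 kcal/mol at ωB97M-V/def2-TZVP. I take the geometry's own level as my reference. Set against B3LYP-D3(BJ)/def2-SVP, B3LYP/6-31G(d)//B3LYP-D3(BJ)/def2-SVP raises the barrier, counted from the separated molecules, by 10.2 kcal/mol; both barriers are in electronic energy in the gas phase. Then the other comparison. Set against B3LYP-D3(BJ)/def2-SVP, PBE0-D3(BJ)/def2-TZVP//B3LYP-D3(BJ)/def2-SVP moves the barrier, counted from the separated molecules, by 0.4 kcal/mol: the two values count as about the same; both barriers are in electronic energy in the gas phase.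

Now to where the step leads. The step brings a -41.7 kcal/mol reaction energy at ωB97M-V/def2-TZVP//B3LYP-D3(BJ)/def2-SVP in the gas phase, in electronic energy, between the minima at the two ends of the path. The path also shows a -38.0 kcal/mol reaction energy at B3LYP-D3(BJ)/def2-SVP in the gas phase, in electronic energy, between the minima at the two ends of the path. The calculation adds a -46.0 kcal/mol reaction energy at ωB97M-V/def2-TZVP//B3LYP-D3(BJ)/def2-SVP in the gas phase, in electronic energy, between the separate, relaxed molecules of the two sides. The blind forecast of -35.0 kcal/mol for the reaction energy in electronic energy between the separate, relaxed molecules of the two sides at ωB97M-V/def2-TZVP//B3LYP-D3(BJ)/def2-SVP in the gas phase turned out 11.0 kcal/mol too high.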